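In `c1ccc(C/[CH:7]=[S+:4]/[O-:9])cc1.FC(F)(F)[C:1]#[CH:2]>>FC(F)(F)[C:1]1=[CH:2][O:9][S:4][C@@H:7]1Cc1ccccc1`, the reacting carbon C7 of the sulfine carries a benzyl group and a hydrogen, and a double bond joins it to S4. S4 in turn holds O9, and the drawing puts a positive formal charge on sulfur and a negative one on oxygen. In the alkyne, C1 carries the trifluoromethyl group and C2 carries a hydrogen, with a triple bond between these two carbons.

The step drawn here, read from left to right, is a 1,3-dipolar cycloaddition of a sulfine (a thiocarbonyl oxide) to an alkyne.

Set the two sides of the drawing against each other. In the product C7 is joined to C1 and O9 to C2, so two bonds form and a ring of five atoms closes: C1, C2, O9, S4 and C7. The benzyl group stays on C7, which is now a stereocentre, and the trifluoromethyl group stays on C1, so the two substituted carbons end up as neighbours in the ring. C7-S4 drops to a single bond. Between C1 and C2 the product has a double bond, and the formal charges of the sulfine are gone.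

What stays open can be put as questions. Where on the path does the transition state lie, and how high is it? Do the two new bonds change together, or one after the other? How many stages does the path have?

The bond orders are of Wiberg's kind, in the IAO basis. For the energies, the level is B3LYP-D3(BJ)/def2-SVP in the gas phase and the energies are given in electronic energy, unless something else is named; a barrier is counted from the complex of the two partners.

The atoms to watch are the two pairs that must meet, C7 with C1 and O9 with C2. At 1% of the stretch of the path in which the bonds change the electronic energy at B3LYP-D3(BJ)/def2-SVP in the gas phase is 6.4 kcal/mol above the complex of the two partners, with C7-C1 at 2.72 Å (bond order 0.05), O9-C2 at 2.45 Å (0.08).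

Where, then, is the crest of the path? The transition state comes at 39% of the stretch of the path in which the bonds change. The climb to it comes out as a 14.3 kcal/mol barrier in electronic energy above the complex of the two partners at B3LYP-D3(BJ)/def2-SVP in the gas phase. Right beside it stands a 21.4 kcal/mol barrier in electronic energy above the complex of the two partners at ωB97M-V/def2-TZVP//B3LYP-D3(BJ)/def2-SVP in the gas phase.

How far have the bond changes come at that crest? Judged by how far the bond changes have come, the transition state is early.

Do the two new bonds change together, or one after the other? O9-C2 and C7-C1 are about equally far along at the transition state. Over the stretch as a whole, C7-C1 reaches half of its change at 54% of the stretch of the path in which the bonds change, and O9-C2 reaches half of its change at 53% of that stretch.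

How many stages does the path have? The path has a single stage.

Beyond the crest, the same two pairs of atoms are again the place to look, now with the ring taking form. At 75% of the stretch of the path in which the bonds change the electronic energy at B3LYP-D3(BJ)/def2-SVP in the gas phase is 13.9 kcal/mol below the complex of the two partners, with C7-C1 at 1.95 Å (bond order 0.78), O9-C2 at 1.57 Å (0.91). The point at 75% of that stretch is not the path's end: its energy stands 51.9 kcal/mol above the minimum at the product end of the path. The path as a whole has a reaction energy of -65.8 kcal/mol in electronic energy between the minima at the two ends of the path at B3LYP-D3(BJ)/def2-SVP in the gas phase. The def2-SVP basis is too small for the bonds of oxidised sulfur. On the same geometries the more reliable ωB97M-V/def2-TZVP gives this step a reaction energy of -55.6 kcal/mol.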